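`CC(=O)[N-:6][N+:1](C)=[CH2:8].C/[CH:5]=[CH:3]\OC(F)(F)F`

C8-C5 and N6-C3 are the bonds that have to be made in `CC(=O)[N-:6][N+:1](C)=[CH2:8].C/[CH:5]=[CH:3]\OC(F)(F)F>>CC(=O)[N:6]1[N:1](C)[CH2:8][C@H:5](C)[C@@H:3]1OC(F)(F)F`.

The step drawn here, read from left to right, is a 1,3-dipolar cycloaddition of an azomethine imine to an alkene.

Does any link between two atoms have to be cut? None does. C8-N1, double in the drawing, drops to a single bond, and C5-C3, also double, drops to a single bond.

What does the azomethine imine bring? The molecule `[CH2:8]=[N+:1](C)[N-:6]C(C)=O` holds a chain of three atoms: C8, N1 and N6. C8 is a methylene end, double-bonded to N1. N1 carries the formal positive charge and a methyl group. N6 carries the formal negative charge and an acetyl group.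

What does the alkene bring? In `C/[CH:5]=[CH:3]\OC(F)(F)F`, C5 and C3 are the two carbons of the double bond. C5 bears a methyl group and one hydrogen. C3 bears one hydrogen and a trifluoromethoxy group, attached through its oxygen. As drawn, the methyl group and that oxygen stand cis to each other.

What is new in the product? The molecule `CC(=O)[N:6]1[C@@H:3](OC(F)(F)F)[C@@H:5](C)[CH2:8][N:1]1C` holds a five-membered ring in which N1 and N6 are neighbours. The formal charges are gone, and N1 now has three single bonds. C3 now bears nitrogen and oxygen on one carbon, and C5 and C3 are both stereocentres.

Harmonic frequencies, geometries and energies all come from B3LYP-D3(BJ)/def2-SVP, gas phase; both barriers are heights above the separated molecules; throughout this class two molecules meet at the saddle point. The energy that vibrations keep at absolute zero, the zero-point energy, differs between starting point and saddle point: that difference is added to the electronic barrier. This step's barrier: 6.7 kcal/mol in electronic energy, 8.1 kcal/mol with zero-point energy; the correction is +1.4 kcal/mol. Four in five corrections among 339 counted steps of this class fall between +1.2 kcal/mol and +1.8 kcal/mol; the median is +1.6 kcal/mol; the step told here lies inside that range. To estimate a further step of this class, add 1.6 kcal/mol to its electronic barrier and expect to be within 0.4 kcal/mol, as for at least four in five counted steps. Checked on this step itself: 8.3 kcal/mol from the rule, 8.1 kcal/mol from the calculation, a distance of 0.2 kcal/mol, inside the margin.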